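In `CC(=O)O[C:5]([CH:2]=[CH2:3])=[CH2:4].N#C[C:1]#[C:6]C#N>>CC(=O)O[C:5]1=[CH:2][CH2:3][C:1](C#N)=[C:6](C#N)[CH2:4]1`, an acetoxy group sits on C5, next to the reacting atom C4, and a cyano group sits on each of the reacting alkyne carbons C1 and C6. As drawn, from left to right, this step is a Diels-Alder reaction with an alkyne as the dienophile. The left side holds two molecules. `[CH2:3]=[CH:2][C:5](=[CH2:4])OC(C)=O` is a four-carbon diene chain running C3, C2, C5, C4, with double bonds at C3-C2 and C5-C4; C3 and C4 are methylene ends, C2 carries one hydrogen, and C5 is bonded to the acetoxy oxygen. `N#C[C:1]#[C:6]C#N` has the triple bond C1-C6 between its two cyano groups. The right side holds the single molecule `CC(=O)O[C:5]1=[CH:2][CH2:3][C:1](C#N)=[C:6](C#N)[CH2:4]1`, a six-membered carbocycle. Two new carbon-carbon single bonds stand on this side: C3-C1 forms and C4-C6 forms, each joining a methylene end of the diene to an alkyne carbon. C3-C2 drops to a single bond, C5-C4 drops to a single bond, and C2-C5 rises to a double bond, which places the acetoxy group on a ring alkene carbon. C1-C6 drops from a triple to a double bond, and each cyano group now stands on a ring alkene carbon. In the ring, the methylene carbons C3 and C4 separate the double bonds C2-C5 and C1-C6. By reaction energy is meant the difference between the separate, relaxed molecules of the two sides; only the level of the energy changes: the geometries are those of B3LYP-D3(BJ)/def2-SVP; electronic energies in the gas phase are used throughout. This step's reaction energy is -60.0 kcal/mol at B3LYP/def2-SVP and -67.7 kcal/mol at B3LYP-D3(BJ)/def2-SVP; that is a shift of -7.7 kcal/mol. In this class, with 121 steps counted, the shift has its median at -8.6 kcal/mol; -10.8 kcal/mol to -6.9 kcal/mol holds eight of ten; this step is among those counted and lies inside that span. For a further step in this class, the reaction energy at B3LYP-D3(BJ)/def2-SVP is estimated as the one at B3LYP/def2-SVP less 8.6 kcal/mol, usually to within 2.2 kcal/mol (how far the span above reaches from its median); what the margin covers is the shift's spread among the counted steps, not the error of either level. Applied to this step, the rule turns -60.0 kcal/mol into -68.6 kcal/mol (less 8.6 kcal/mol); at B3LYP-D3(BJ)/def2-SVP the calculation gives -67.7 kcal/mol, 0.9 kcal/mol away, inside the margin.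

How often such an estimate holds was counted on some computed cases of the class; for further cases it may hold less often.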